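Question: how does the step `C[C:8]#[N+:2][CH2-:6].C[C:4]#[C:7]C1CCCC1>>C[C:8]1=[N:2][CH2:6][C:7](C2CCCC2)=[C:4]1C` run from its reactant end to its product end, and where on that path does its transition state lie?

The reactant end holds the two partners as drawn. In `[CH2-:6][N+:2]#[C:8]C`, C8 carries a methyl group and stands in a triple bond to the positively charged N2, and N2 is bonded to C6, a methylene carbon with a formal negative charge. In `C[C:4]#[C:7]C1CCCC1`, C4 and C7 are joined by a triple bond; C4 carries a methyl group and C7 a cyclopentyl ring. The step drawn here, read from left to right, is a 1,3-dipolar cycloaddition of a nitrile ylide to an alkyne.

Setting the two sides against each other names the bonds. Two bonds form: C8-C4 and C6-C7. The product `C[C:8]1=[N:2][CH2:6][C:7](C2CCCC2)=[C:4]1C` holds a new ring of five atoms beside the cyclopentyl ring. Going round that new ring one meets C8, N2, C6, C7 and C4. C4-C7 and C8-N2 are each a triple bond on the left of the arrow and a double bond on the right. C6 stays bonded to N2, and in the new ring it sits between N2 and C7. The methyl groups stay on C8 and C4, and the cyclopentyl ring stays on C7.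

Energies and bond orders are needed from here on. Barriers are counted from the complex of the two partners; unless something else is named they are given in electronic energy, in the gas phase, at B3LYP-D3(BJ)/def2-SVP. The bond orders are of Wiberg's kind, in the IAO basis.

The atoms to look at are the two pairs C8, C4 and C6, C7, and in the calculation at 24% of the stretch of the path in which the bonds change the electronic energy at B3LYP-D3(BJ)/def2-SVP in the gas phase is 12.6 kcal/mol above the complex of the two partners, with C8-C4 at 2.50 Å (bond order 0.16), C6-C7 at 2.54 Å (0.17).

Where does the transition state lie? The transition state lies at 28% of the stretch of the path in which the bonds change.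

How high is that transition state? The calculation gives a barrier of 12.7 kcal/mol in electronic energy above the complex of the two partners at B3LYP-D3(BJ)/def2-SVP in the gas phase. Beside it stands a barrier of 14.2 kcal/mol in electronic energy above the complex of the two partners at ωB97M-V/def2-TZVP//B3LYP-D3(BJ)/def2-SVP in the gas phase.

How far have the two forming bonds come at that point? The two forming bonds have made 19% of their change in bond order at the transition state, on average: by that measure (under 40% early, over 60% late) it is early; where it lies on the way, in per cent of the stretch, is another measure. The path runs in one stage.

Then the same two bonds, C8-C4 and C6-C7, once more: on the computed path, at 75% of the stretch of the path in which the bonds change the electronic energy at B3LYP-D3(BJ)/def2-SVP in the gas phase is 28.6 kcal/mol below the complex of the two partners, with C8-C4 at 1.96 Å (bond order 0.79), C6-C7 at 1.81 Å (0.85).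

At 75% of that stretch the path is not yet at its end: the energy there lies 56.3 kcal/mol above the minimum at the product end of the path. The step has a -84.9 kcal/mol reaction energy in electronic energy between the minima at the two ends of the path at B3LYP-D3(BJ)/def2-SVP in the gas phase.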